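`C[N+:4](=[CH2:9])[N-:2]C(=O)C(F)(F)F.Fc1ccc([C:6]#[CH:1])cc1>>C[N:4]1[CH2:9][C:6](c2ccc(F)cc2)=[CH:1][N:2]1C(=O)C(F)(F)F`

`C[N+:4](=[CH2:9])[N-:2]C(=O)C(F)(F)F.COB(OC)[C:6]#[CH:1]>>COB(OC)[C:6]1=[CH:1][N:2](C(=O)C(F)(F)F)[N:4](C)[CH2:9]1`

Read from left to right, both reactions drawn here are of one class: each is a 1,3-dipolar cycloaddition of an azomethine imine to an alkyne.

The single change between the two structures stands on C6 of the alkyne: the 4-fluorophenyl member carries a 4-fluorophenyl group there, and the dimethoxyboryl member carries a dimethoxyboryl group, a boron atom with two methoxy groups, bonded to C6 through boron. The other partner is one and the same azomethine imine in both members. Its N4 bears a methyl group and a formal positive charge and is doubly bonded to the methylene carbon C9. Its N2, bonded to N4, bears a formal negative charge and a trifluoroacetyl group. The alkyne is terminal in both members: C1 bears a hydrogen atom and is triply bonded to C6.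

Two bonds form in each member, C9-C6 and N2-C1, and no bond is drawn as breaking. C9-N4 drops to a single bond, and C6-C1 drops to a double bond. The changed group is therefore attached directly to a reacting atom: C6 gains a bond to C9, and the group stays on C6 in the product. Each product is a neutral molecule with a five-membered ring. The ring atoms, in sequence, are N4, C9, C6, C1 and N2, with the double bond between C6 and C1, the methyl group on N4 and the trifluoroacetyl group on N2.

Both kinds of energy rest on the geometries computed at B3LYP-D3(BJ)/def2-SVP, and the harmonic frequencies are computed there too; both members' barriers are counted from the separated molecules; no lower barrier is named where the two lie within 1.0 kcal/mol; the level and the medium stay the same throughout: B3LYP-D3(BJ)/def2-SVP, in the gas phase; zero-point-corrected means that the zero-point energy of the harmonic vibrations is added to the electronic energy.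

In electronic energy the barrier is 7.6 kcal/mol for the 4-fluorophenyl member and 3.3 kcal/mol for the dimethoxyboryl member; the gap is 4.3 kcal/mol, and the lower barrier is the dimethoxyboryl member's.

The barriers in the zero-point-corrected energy are 8.4 kcal/mol for the 4-fluorophenyl member and 4.3 kcal/mol for the dimethoxyboryl member; between the two lies a gap of 4.1 kcal/mol, the dimethoxyboryl member being the lower.

The barriers move by +0.8 kcal/mol for the 4-fluorophenyl member and by +1.0 kcal/mol for the dimethoxyboryl member between electronic energy and the zero-point-corrected energy; the gap between the two, counted as the dimethoxyboryl member's barrier less the 4-fluorophenyl member's, changes from -4.3 kcal/mol to -4.1 kcal/mol, by 0.2 kcal/mol.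

Taking the counted pairs of the class together, 99 pairs of 121 reactions, 1.0 kcal/mol is the median size of a barrier's move and 0.2 kcal/mol that of a gap's; eight of ten gaps move by 0.3 kcal/mol or less; of the 71 pairs whose gap is called in electronic energy, the order in the zero-point-corrected energy is the same in 70, the reverse in none and too close to call in 1; this pair is among those counted.

For a further pair of this class, what the gap is in electronic energy serves as the estimate in the zero-point-corrected energy, and eight of ten stay within 0.3 kcal/mol of that; a single barrier is another matter: its median move, 1.0 kcal/mol, is at least twice the gap's, 0.2 kcal/mol; these numbers leave aside how near the harmonic treatment comes to the truth.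

With 0.2 kcal/mol, the move of this pair's gap lies within the allowance of 0.3 kcal/mol; and the order stands: the lower barrier is the dimethoxyboryl member's in electronic energy and in the zero-point-corrected energy.

How often such an estimate holds was counted on some computed cases of the class; for further cases it may hold less often.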